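How high is the barrier for `[N-:4]=[N+:8]=[O:2].C[C:6](C)=[CH:3][N+](=O)[O-]>>C[C:6]1(C)[N:4]=[N:8][O:2][C@@H:3]1[N+](=O)[O-]`, and what does its transition state look like?

On first sight of the two structures the forecaster reasoned that the linear molecule would be a weak dipole with a strong nitrogen-oxygen bond at its end. Let us read the drawing with that thought in mind. The step drawn here, read from left to right, is a 1,3-dipolar cycloaddition of nitrous oxide to an alkene. Partner A is `[N-:4]=[N+:8]=[O:2]`, which bears O2, N4 and N8, and partner B is `C[C:6](C)=[CH:3][N+](=O)[O-]`, which bears C3 and C6. The nitro group stands on C3, and two methyl groups stand on C6. Two bonds form, O2-C3 and N4-C6, and they close a ring of five atoms: C3, C6, N4, N8 and O2. O2-N8 drops to a single bond, and C3-C6 drops to a single bond as well.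

Now take the two ends of the new ring in turn, as the forecaster did. It reasoned that the step would be costly because the bond at the oxygen end would have to be weakened. The forecaster expected the nitro group on C3 to make C6 strongly electrophilic. It reasoned that the terminal nitrogen N4 would attack C6 as a nucleophile with good orbital overlap. The forecaster expected C3 to reach toward an electrophilic O2, but probably had the polarity backwards: in nitrous oxide the terminal nitrogen is usually the electrophilic end and the oxygen the nucleophilic one. The forecaster thought that the polarisation it had assumed should lower the cost, and that the two methyl groups on C6 would cancel part of the gain. The forecaster guessed a barrier from that balance.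

For the geometry, the forecaster expected N4-C6 to be the shorter forming bond at the transition state. It reasoned, from the same assumed polarity, that oxygen would be a poor nucleophile, so O2-C3 should stay long at that point. The forecaster expected a central transition state because the dipole would be weak and the reaction only moderately exothermic.

Let us leave the expectations now and turn to the calculation, taking your two questions in order. What sort of path is it? The path runs in one stage. Your first question concerns the height, and for that we need to see what the climb is made of. A word on counting energies: unless something else is named, barriers are counted from the complex of the two partners and given in electronic energy, in the gas phase, at ωB97M-V/def2-TZVP//B3LYP-D3(BJ)/def2-SVP. Each molecule has to be brought into its shape at the saddle point, and that has a price. Here the calculation finds that the electronic distortion energy of partner A at B3LYP-D3(BJ)/def2-SVP in the gas phase, 36.8 kcal/mol, is larger than that of partner B, 13.6 kcal/mol. Against that price stands an electronic interaction energy of -21.2 kcal/mol between the two distorted partners at the transition state at B3LYP-D3(BJ)/def2-SVP in the gas phase.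

The frontier orbitals are worth a look as well. Partner A has the HOMO of partner A at -9.4 eV at B3LYP-D3(BJ)/def2-SVP and the LUMO of partner A at -0.5 eV at B3LYP-D3(BJ)/def2-SVP. Partner B has the HOMO of partner B at -7.7 eV at B3LYP-D3(BJ)/def2-SVP and the LUMO of partner B at -2.3 eV at B3LYP-D3(BJ)/def2-SVP. Across the two molecules, the gap from the HOMO of partner A to the LUMO of partner B at B3LYP-D3(BJ)/def2-SVP, 7.1 eV, and the gap from the HOMO of partner B to the LUMO of partner A at B3LYP-D3(BJ)/def2-SVP, 7.2 eV, are about the same.

How high is the climb, then? One figure for it is a 29.1 kcal/mol barrier above the separated molecules, in electronic energy at B3LYP-D3(BJ)/def2-SVP in the gas phase. The figure that answers your question is a 36.4 kcal/mol barrier above the complex of the two partners, in electronic energy at ωB97M-V/def2-TZVP//B3LYP-D3(BJ)/def2-SVP in the gas phase. The blind forecast of 29.0 kcal/mol for the barrier in electronic energy above the complex of the two partners at ωB97M-V/def2-TZVP//B3LYP-D3(BJ)/def2-SVP in the gas phase lies 7.4 kcal/mol under the calculated value.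

Your second question concerns the look of the transition state, and the distances are the place to start. The optimised structure has an O2-C3 distance of 2.03 Å at the transition state. The forecast of 2.35 Å for O2-C3 is 0.32 Å longer than the calculated value. The other forming bond comes out with an N4-C6 distance of 1.95 Å. The forecast of 2.15 Å for N4-C6 is 0.20 Å longer than the calculated value. The closed ring has an O2-C3 distance of 1.37 Å at the product end of the path and an N4-C6 distance of 1.48 Å.

Distances are one measure, and the bonding itself is another. For the bonding, by bond order is meant the Wiberg bond order in the IAO basis, at B3LYP-D3(BJ)/def2-SVP. The saddle point has an O2-C3 bond order of 0.36 at the transition state and an N4-C6 bond order of 0.46. Inside the two molecules, the calculation has an O2-N8 bond order of 1.39, a C3-C6 bond order of 1.36 and an N4-N8 bond order of 2.07. For the new bonds, O2-C3 has covered 35% of the way to its product bond order, and N4-C6 has covered 49% of the way to its product bond order. The two forming bonds have made 42% of their change in bond order on average. As to the look of the saddle point, the blind forecast that the transition state would be central holds: this is a central transition state.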